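Look at the step as drawn: `CC(C)/[CH:2]=[S+:5]/[O-:3].N#CC[C:9]#[CH:1]>>CC(C)[C@H:2]1[S:5][O:3][CH:1]=[C:9]1CC#N`. What sits on the reacting atoms? On the left, C2 carries a hydrogen and an isopropyl group, and it is double-bonded to S5, which holds O3; S5 bears the formal plus charge and O3 the formal minus. On the right, the triple bond C9-C1 ends in a hydrogen on C1, while C9 carries a methylene group that bears the cyano group. Which bonds must change? C2-C9 forms and O3-C1 forms, so a five-membered ring closes, made of C2, S5, O3, C1 and C9. C2-S5 drops to a single bond, and C9-C1 is drawn as a double bond in the product. The step drawn here, read from left to right, is a 1,3-dipolar cycloaddition of a sulfine (a thiocarbonyl oxide) to an alkyne. This sulfine has two forms, and this step starts from the one with the larger group on carbon across from the oxygen; its barrier and reaction energy count from that form alone.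

Where does the geometry come from? The saddle point and the minima on both sides were optimised at B3LYP-D3(BJ)/def2-SVP, and every other level you meet here is a single point on those geometries. So two questions stand open. How high is this barrier at each level? And how far does each number lie from the one at the geometry's own level?

The setting, unless another is named: electronic energy, B3LYP-D3(BJ)/def2-SVP, the gas phase, with a barrier measured from the separated molecules. What does the saddle point cost you there? The calculation gives a barrier of 10.3 kcal/mol at B3LYP-D3(BJ)/def2-SVP in the gas phase, in electronic energy, above the separated molecules. Now take a second basis set: what do you get for this saddle point? Here you read a barrier of 18.8 kcal/mol at B3LYP-D3(BJ)/def2-TZVP//B3LYP-D3(BJ)/def2-SVP in the gas phase, in electronic energy, above the separated molecules. What about a second functional on that basis set? That single point brings a barrier of 21.1 kcal/mol at M06-2X/def2-TZVP//B3LYP-D3(BJ)/def2-SVP in the gas phase, in electronic energy, above the separated molecules. And a third functional, on the basis set of the optimisation? This last single point delivers a barrier of 9.8 kcal/mol at PBE0-D3(BJ)/def2-SVP//B3LYP-D3(BJ)/def2-SVP in the gas phase, in electronic energy, above the separated molecules.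

Now turn to the two ends of the path, taken in the same order of levels. At the geometry's own level you find a -68.8 kcal/mol reaction energy at B3LYP-D3(BJ)/def2-SVP in the gas phase, in electronic energy, between the separate, relaxed molecules of the two sides. The second basis set yields a -49.3 kcal/mol reaction energy at B3LYP-D3(BJ)/def2-TZVP//B3LYP-D3(BJ)/def2-SVP in the gas phase, in electronic energy, between the separate, relaxed molecules of the two sides. The second functional brings a -55.2 kcal/mol reaction energy at M06-2X/def2-TZVP//B3LYP-D3(BJ)/def2-SVP in the gas phase, in electronic energy, between the separate, relaxed molecules of the two sides. The third delivers a -76.1 kcal/mol reaction energy at PBE0-D3(BJ)/def2-SVP//B3LYP-D3(BJ)/def2-SVP in the gas phase, in electronic energy, between the separate, relaxed molecules of the two sides.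

Back to the barrier, then, and to the second question. How far is it from the geometry's own level to the second basis set? From B3LYP-D3(BJ)/def2-SVP to B3LYP-D3(BJ)/def2-TZVP//B3LYP-D3(BJ)/def2-SVP the barrier, counted from the separated molecules, rises by 8.5 kcal/mol; both barriers are in electronic energy in the gas phase. And to the second functional? From B3LYP-D3(BJ)/def2-SVP to M06-2X/def2-TZVP//B3LYP-D3(BJ)/def2-SVP the barrier, counted from the separated molecules, rises by 10.8 kcal/mol; both barriers are in electronic energy in the gas phase. And to the third? From B3LYP-D3(BJ)/def2-SVP to PBE0-D3(BJ)/def2-SVP//B3LYP-D3(BJ)/def2-SVP the barrier, counted from the separated molecules, moves by 0.5 kcal/mol: the two values count as about the same; both barriers are in electronic energy in the gas phase.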